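Start with what sits on and next to the reacting atoms in `C[Se@:8](=[O:5])[CH2:7][CH2:6]C#N>>C[Se:8][OH:5].N#C[CH:6]=[CH2:7]`. The step drawn here, read from left to right, is a selenoxide syn elimination.

The reactant `C[Se@:8](=[O:5])[CH2:7][CH2:6]C#N` is one small neutral molecule: a short chain with selenium at one end and a cyano group at the other. Se8 carries three groups as drawn: a methyl group, the oxygen O5 on a double bond, and the methylene carbon C7. The drawing also marks Se8 as a stereocentre. C7 is a plain methylene, bonded to Se8 on one side and to C6 on the other. C6 is a second methylene, and it bears the cyano group and two hydrogens. H6 is the one of these two hydrogens that reacts. Tracing the chain from O5 to H6 leads through Se8, C7 and C6. The reacting oxygen and the reacting hydrogen therefore belong to the same molecule, and both ends of the change lie within this one stretch of atoms. The methyl group on Se8 and the cyano group on C6 keep their bonds throughout the drawn change, as do the second hydrogen on C6 and the two hydrogens on C7.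

Five bonds change. The H6-C6 bond breaks, and the C7-Se8 bond breaks as well. The H6-O5 bond forms. C6-C7 rises to a double bond, and Se8-O5 drops to a single bond. At the saddle point the reacting atoms O5, H6, C6, C7 and Se8 form a ring of five atoms. One molecule gives two products. In `C[Se:8][OH:5]`, Se8 now bears the methyl group and a hydroxyl group. In acrylonitrile, `N#C[CH:6]=[CH2:7]`, C6 bears the cyano group and C7 is a terminal methylene.

In this class one molecule passes through the saddle point; level, geometries and harmonic frequencies: B3LYP-D3(BJ)/def2-SVP; an ideal gas, 298.15 K, 1 atm; barriers count from the reactant at its lowest located minimum. Added here are the changes in zero-point energy and thermal enthalpy and the entropy term, which is minus the temperature times the change in entropy. A correction of -2.9 kcal/mol leads from 13.4 kcal/mol in electronic energy to 10.5 kcal/mol in free energy. Over 69 counted reactions of the class: a median of -3.6 kcal/mol, -4.3 kcal/mol to -3.0 kcal/mol for four in five; here it lies over that range. Taking 3.6 kcal/mol off the electronic barrier of each of these reactions gave the one in free energy to within 0.7 kcal/mol in at least four cases in five: the margin to keep. 13.4 kcal/mol less 3.6 kcal/mol leaves 9.8 kcal/mol; computed: 10.5 kcal/mol; the gap, 0.7 kcal/mol, lies inside the margin; the margin is the longer of that range's two sides from the median, so a reaction beyond the end nearer the median can still lie inside it.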